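`CS(=O)(=O)[CH-:4][N+:9](C)(C)[CH2:7][CH:6]=[CH2:1]`

Two bonds carry this reaction: C1-C4 forms and C7-N9 breaks. The starting ylide is `CS(=O)(=O)[CH-:4][N+:9](C)(C)[CH2:7][CH:6]=[CH2:1]`. In it C4 bears a formal negative charge and is bonded to the sulfonyl sulfur and to N9. N9 bears the formal positive charge and holds two methyl groups and the allyl chain, which runs from C7 through C6 to the terminal carbon C1.

The product is `CS(=O)(=O)[C@H:4]([CH2:1][CH:6]=[CH2:7])[N:9](C)C`. Here C4 is bonded to C1, and N9 is a neutral dimethylamino nitrogen still attached to C4. The allyl unit has turned end for end. C6-C7 rises to a double bond. C1-C6 drops to a single bond. The reacting atoms C4, N9, C7, C6 and C1 form a ring of five atoms at the transition state.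

Several things are open. Where on the path does the transition state lie? How high is it? Do the two bonds change together or one after the other?

Two conventions are needed on the way. For the bonds, the bond orders are of Wiberg's kind, in the IAO basis and the charges are IAO charges. For the energies, unless something else is named, an energy here is an electronic energy at B3LYP-D3(BJ)/def2-SVP in the gas phase, and a barrier is counted from the minimum at the reactant end of the path.

Where does the top of the path stand? In the calculation, the transition state lies at 21% of the stretch of the path in which the bonds change.

What do the distance from the carbanion carbon to the allyl terminus and the bond from nitrogen to the allyl methylene look like there? In the computed path, 21% into the stretch of the path in which the bonds change, the electronic energy at B3LYP-D3(BJ)/def2-SVP in the gas phase stands at 6.0 kcal/mol above the minimum at the reactant end of the path; C1-C4 is 2.77 Å long (bond order 0.17), C7-N9 is 1.87 Å long (0.56).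

How high is the climb? The path itself has a barrier of 6.0 kcal/mol in electronic energy above the minimum at the reactant end of the path at B3LYP-D3(BJ)/def2-SVP in the gas phase. A single-point energy on the same geometries yields a barrier of 11.5 kcal/mol in electronic energy above the minimum at the reactant end of the path at ωB97M-V/def2-TZVP//B3LYP-D3(BJ)/def2-SVP in the gas phase.

Which of the two bonds has come further at this top point? By the bond orders, at the transition state, C7-N9 is further along than C1-C4.

The next thing to look at is the same pair of atoms' contacts on the product side of the saddle point, together with the energy there. What remains between nitrogen and the allyl carbon, and what stands between C4 and C1? The calculation finds that 76% into the stretch of the path in which the bonds change, the electronic energy at B3LYP-D3(BJ)/def2-SVP in the gas phase stands at 13.8 kcal/mol below the minimum at the reactant end of the path; C1-C4 is 2.03 Å long (bond order 0.69), C7-N9 is 2.51 Å long (0.09).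

That leaves the question of sequence over the whole path. Do the making and the breaking go hand in hand, or does one come before the other? Along the path C7-N9 changes before C1-C4.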